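The forecaster pictured a strong donor meeting a good acceptor at the first look at this reaction: `C/[N+:3]([CH2-:7])=[CH:8]/[C:6](C)=O.CC(=O)[C:9](C)=[CH2:1]>>CC(=O)[C@:9]1(C)[CH2:7][N:3](C)[C@H:8]([C:6](C)=O)[CH2:1]1`.

As drawn, from left to right, this step is a 1,3-dipolar cycloaddition of an azomethine ylide to an alkene.

Partner A is `[CH2-:7]/[N+:3](C)=[CH:8]\[C:6](C)=O`, which bears N3, C6, C7 and C8, and partner B is `[CH2:1]=[C:9](C)C(C)=O`, which bears C1 and C9.

What can be read off the drawing? N3 carries a methyl group and a formal positive charge, and it stands between C7 and C8. C7 is a methylene end with a formal negative charge, and C8 bears an acetyl group through C6. On the other molecule, C9 bears a methyl and an acetyl group, and C1 is the methylene end of the double bond. Two new bonds form, C8-C1 and C7-C9, and C1-C9 drops to a single bond. The ring that closes has five members, one of them nitrogen.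

How high should the barrier be? The forecaster reasoned that partner A would stay a strong donor even with one acetyl group damping it. It judged that partner B would be a good acceptor. Such a pair should face a low electronic barrier. It expected a small addition to that barrier from C9, which would have to become fully substituted.

How long should the two new contacts be at the saddle point? The forecaster reasoned that C1 would bond easily as the unsubstituted terminal carbon and the electrophilic position of partner B. It expected C8-C1 to be the shorter contact. It thought that C7-C9 should stay the longer one, joining the most nucleophilic carbon of partner A to the less electrophilic C9 with its two groups.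

Where on the path should the saddle point lie? The forecaster expected both contacts to be long and the pi systems to be only partly disturbed. It concluded that the transition state would be early for a ring closure that should release energy over a low barrier.

How high is the climb from the two separate molecules? The setting, unless another is named: electronic energy, ωB97X-D/def2-TZVP//B3LYP-D3(BJ)/def2-SVP, the gas phase, with a barrier measured from the separated molecules. This step's numbers are for its exo transition state. The calculation yields a barrier that comes to 3.8 kcal/mol in electronic energy above the separated molecules at ωB97X-D/def2-TZVP//B3LYP-D3(BJ)/def2-SVP in the gas phase. The blind forecast of 11.5 kcal/mol for the barrier in electronic energy above the separated molecules at ωB97X-D/def2-TZVP//B3LYP-D3(BJ)/def2-SVP in the gas phase proved 7.7 kcal/mol too high.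

What does the saddle point ask of each partner? The electronic distortion energy of partner B at B3LYP-D3(BJ)/def2-SVP in the gas phase, 8.8 kcal/mol, is smaller than that of partner A, 12.7 kcal/mol. Against that cost stands an electronic interaction energy of -23.3 kcal/mol between the two distorted partners at the transition state at B3LYP-D3(BJ)/def2-SVP in the gas phase.

And what lies beyond the saddle point? The path ends in `CC(=O)[C@@H]1C[C@](C)(C(C)=O)CN1C`, with a reaction energy of -53.5 kcal/mol in electronic energy between the separate, relaxed molecules of the two sides at ωB97X-D/def2-TZVP//B3LYP-D3(BJ)/def2-SVP in the gas phase.

How long are the two contacts? The optimised structure has C8-C1 measuring 2.33 Å at the transition state. The forecast of 2.20 Å for C8-C1 proved 0.13 Å too short, which counts as a hit. For the other contact the same structure has C7-C9 measuring 2.28 Å. The forecast of 2.55 Å for C7-C9 proved 0.27 Å too long. C8-C1 at the transition state, 2.33 Å, is longer than C7-C9, 2.28 Å. For comparison, the ring as finished has C8-C1 measuring 1.57 Å at the product end of the path and C7-C9 measuring 1.57 Å.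

Which pair of frontier orbitals faces the smaller gap? The calculation places the HOMO of partner A at -5.2 eV at B3LYP-D3(BJ)/def2-SVP and the LUMO of partner B at -1.6 eV at B3LYP-D3(BJ)/def2-SVP. The gap from the HOMO of partner B to the LUMO of partner A at B3LYP-D3(BJ)/def2-SVP, 5.6 eV, is larger than the gap from the HOMO of partner A to the LUMO of partner B at B3LYP-D3(BJ)/def2-SVP, 3.6 eV.

Does charge cross between the partners on the way up? By bond order is meant the Wiberg bond order in the IAO basis, by charge the IAO charge, at B3LYP-D3(BJ)/def2-SVP. Partner A has given up 0.15 e of charge at the transition state, and partner B has taken up 0.15 e of charge at the transition state.

What do the four reacting carbons carry? C8 has a charge of -0.26 e on C8 at the reactant end of the path, then a charge of -0.17 e on C8 at the transition state. On its neighbour across N3 the path gives a charge of -0.21 e on C7 at the reactant end of the path, then a charge of -0.17 e on C7 at the transition state. The methylene end of partner B has a charge of -0.26 e on C1 at the reactant end of the path, then a charge of -0.28 e on C1 at the transition state. Its partner in the double bond has a charge of -0.03 e on C9 at the reactant end of the path, then a charge of -0.06 e on C9 at the transition state.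

How far have the forming bonds come at the saddle point? The bond order of C8-C1 at the transition state, 0.33, and that of C7-C9, 0.32, are about the same. On average the two forming bonds stand at 33% of their change in bond order at the transition state, with a synchronicity of 1.00 at the transition state. Within the old frames of the partners the calculation has a bond order of 1.47 for C1-C9 at the transition state, a bond order of 1.13 for C8-C6 and a bond order of 1.36 for C7-N3. Along the path the bonds change in one stage. On the place of the saddle point along that path, the blind forecast that the transition state would be early holds: the saddle point is early.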